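On the board we have `FC(F)[n:9]1[n:8][cH:6][n:2][n:7]1>>FC(F)[N-:9][N+:8]#[CH:6].[N:2]#[N:7]`. The ring has five atoms, four nitrogens and one carbon. The difluoromethyl group sits on N9, and the ring's hydrogen sits on C6. N7 stands next to N9, N2 stands next to C6, and N2 and N7 are bonded to each other.

Reading across the arrow, C6-N2 breaks and N9-N7 breaks, and the pair N2 and N7 leaves as dinitrogen, drawn with a triple bond. What stays behind is an open chain: the difluoromethyl group on N9, then N8, then C6 with its hydrogen. N9 carries a formal negative charge, N8 a formal positive charge, and C6-N8 is drawn as a triple bond.

As drawn, from left to right, this step is a loss of dinitrogen from a 2-substituted tetrazole to a nitrile imine.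

Two ring bonds have to go, and a small molecule has to leave. How high is the saddle point on the way there? How much energy lies between the two sides of the arrow? And how far do those two numbers differ from level to level?

The saddle point and the minima on both sides were optimised at B3LYP-D3(BJ)/def2-SVP, and every other level we take up is a single point on those structures. Unless something else is named, an energy here is an electronic energy at B3LYP-D3(BJ)/def2-SVP in the gas phase and a barrier is counted from the reactant at its lowest located minimum.

We begin with the climb, and the calculation gives a 37.8 kcal/mol barrier at B3LYP-D3(BJ)/def2-SVP in the gas phase, in electronic energy, above the reactant at its lowest located minimum. For the step as a whole we have a 17.6 kcal/mol reaction energy at B3LYP-D3(BJ)/def2-SVP in the gas phase, in electronic energy, between the separate, relaxed molecules of the two sides.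

Now we keep the functional and change the basis set. The climb comes out as a 37.8 kcal/mol barrier at B3LYP-D3(BJ)/6-31G(d)//B3LYP-D3(BJ)/def2-SVP in the gas phase, in electronic energy, above the reactant at its lowest located minimum. Across the whole step there is a 19.5 kcal/mol reaction energy at B3LYP-D3(BJ)/6-31G(d)//B3LYP-D3(BJ)/def2-SVP in the gas phase, in electronic energy, between the separate, relaxed molecules of the two sides. From B3LYP-D3(BJ)/def2-SVP to B3LYP-D3(BJ)/6-31G(d)//B3LYP-D3(BJ)/def2-SVP the barrier, counted from the reactant at its lowest located minimum, moves by 0.0 kcal/mol: the two values count as about the same; both barriers are in electronic energy in the gas phase.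

Next we change the functional and return to the first basis set. On these structures we find a 46.6 kcal/mol barrier at PBE0-D3(BJ)/def2-SVP//B3LYP-D3(BJ)/def2-SVP in the gas phase, in electronic energy, above the reactant at its lowest located minimum. The step as a whole carries a 27.8 kcal/mol reaction energy at PBE0-D3(BJ)/def2-SVP//B3LYP-D3(BJ)/def2-SVP in the gas phase, in electronic energy, between the separate, relaxed molecules of the two sides. From B3LYP-D3(BJ)/def2-SVP to PBE0-D3(BJ)/def2-SVP//B3LYP-D3(BJ)/def2-SVP the barrier, counted from the reactant at its lowest located minimum, rises by 8.8 kcal/mol; both barriers are in electronic energy in the gas phase.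

We keep that functional and change the basis set once again. The saddle point now stands with a 43.7 kcal/mol barrier at PBE0-D3(BJ)/def2-TZVP//B3LYP-D3(BJ)/def2-SVP in the gas phase, in electronic energy, above the reactant at its lowest located minimum. For the two sides we write down a 22.4 kcal/mol reaction energy at PBE0-D3(BJ)/def2-TZVP//B3LYP-D3(BJ)/def2-SVP in the gas phase, in electronic energy, between the separate, relaxed molecules of the two sides. From B3LYP-D3(BJ)/def2-SVP to PBE0-D3(BJ)/def2-TZVP//B3LYP-D3(BJ)/def2-SVP the barrier, counted from the reactant at its lowest located minimum, rises by 5.9 kcal/mol; both barriers are in electronic energy in the gas phase.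

Last on the board comes one further functional with a basis set of its own. Here the climb is a 42.9 kcal/mol barrier at ωB97X-D/6-311+G(d,p)//B3LYP-D3(BJ)/def2-SVP in the gas phase, in electronic energy, above the reactant at its lowest located minimum. The whole step comes with a 17.4 kcal/mol reaction energy at ωB97X-D/6-311+G(d,p)//B3LYP-D3(BJ)/def2-SVP in the gas phase, in electronic energy, between the separate, relaxed molecules of the two sides. From B3LYP-D3(BJ)/def2-SVP to ωB97X-D/6-311+G(d,p)//B3LYP-D3(BJ)/def2-SVP the barrier, counted from the reactant at its lowest located minimum, rises by 5.1 kcal/mol; both barriers are in electronic energy in the gas phase.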